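Which bonds must be made and broken in `C[C:4]#[N+:5][CH2-:2].NC(=O)[CH:7]=[CH2:8]>>C[C:4]1=[N:5][CH2:2][CH2:8][C@@H:7]1C(N)=O`, and what barrier does this step have in two kinds of calculation? As drawn, from left to right, this step is a 1,3-dipolar cycloaddition of a nitrile ylide to an alkene.

Two bonds have to be made, C4-C7 and C2-C8, and no pair of bonded atoms is parted. The partners are the ylide `[CH2-:2][N+:5]#[C:4]C` and acrylamide, `[CH2:8]=[CH:7]C(N)=O`. The backbone of the ylide runs from C4 through N5 to C2. C4 bears a methyl group, and the drawn triple bond of the ylide lies between carbon and nitrogen. N5 carries the formal positive charge, and C2 is a methylene end that carries the formal negative charge. In acrylamide, C7 and C8 are the two carbons of the double bond. C7 bears the amide group and one hydrogen, and C8 is a methylene end with two hydrogens. The new bond C4-C7 joins the methyl-bearing carbon of the ylide to the amide-bearing carbon of the alkene. The new bond C2-C8 joins the two methylene ends. C7-C8 drops to a single bond. The product `C[C:4]1=[N:5][CH2:2][CH2:8][C@@H:7]1C(N)=O` is a ring of five atoms: C4, N5, C2, C8 and C7. It carries no formal charges, and its ring holds a carbon-nitrogen double bond at C4 and N5. C4 keeps its methyl group. C2 and C8 are now ring methylene groups. C7 bears the amide group and one hydrogen, and it is the stereocentre of the product as drawn.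

Gas phase, electronic energies, barriers from the complex of the two partners; the geometries come from B3LYP-D3(BJ)/def2-SVP. At M06-2X/def2-TZVP the saddle point lies 0.2 kcal/mol below the separated molecules and above the complex to which they first bind, 3.3 kcal/mol below them: the barriers here count from that complex. This step's barrier reads 3.1 kcal/mol at M06-2X/def2-TZVP and 3.5 kcal/mol at ωB97M-V/def2-TZVP, a move by +0.4 kcal/mol. For that change the class's median is 0.0 kcal/mol over 193 steps computed alike; eight of ten lie between -0.3 kcal/mol and +0.5 kcal/mol; this step lies inside that span. Between M06-2X/def2-TZVP and ωB97M-V/def2-TZVP the class's median move is small, 0.0 kcal/mol: on a next step of this class computed alike it is the allowance that counts: 0.5 kcal/mol around the barrier at M06-2X/def2-TZVP with the median added, as in eight of ten or more of these steps. For this step the sum is 3.1 kcal/mol and the barrier at ωB97M-V/def2-TZVP 3.5 kcal/mol: 0.4 kcal/mol apart, within the allowance; taken as it is, the barrier at M06-2X/def2-TZVP misses that at ωB97M-V/def2-TZVP by 0.4 kcal/mol; this step is one of the 193 steps counted.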